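A pyridine ring, an ether link, an alkene and a diene share one molecule here: `c1cc([C:7](COC/[CH:9]=[CH:4]/[CH:2]=[CH2:1])=[CH2:5])ccn1>>c1cc([C@@:7]23COC[C@@H:9]2[CH:4]=[CH:2][CH2:1][CH2:5]3)ccn1`. As drawn, from left to right, this step is an intramolecular Diels-Alder reaction.

What sits on the alkene that carries the pyridine ring? C7 is its substituted carbon and bears two groups: the pyridine ring, joined through the ring carbon opposite the nitrogen, and a methylene group of the ether link. Its partner C5 is a bare methylene end.

What connects this alkene to the rest of the molecule? From C7 the link runs through a methylene group, the ether oxygen and another methylene group to C9, which leaves three atoms between C7 and C9. C9 opens a chain of four carbons, with double bonds C4-C9 and C1-C2 joined by the single bond C2-C4. The double bond C4-C9 is drawn trans. C9, C4 and C2 each bear one hydrogen, and C1 is a methylene end.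

Which bonds change? Two bonds form: C1-C5 joins the two methylene ends, and C9-C7 joins the two carbons that carry the ether link. C5-C7 drops to a single bond, as do C4-C9 and C1-C2. C2-C4 rises to a double bond. Nothing leaves the molecule.

What is new in the product? It holds a six-membered carbon ring whose one double bond lies between C2 and C4. This ring shares C9-C7 with a new five-membered ring of four carbons and the ether oxygen. C7 now bears four carbon substituents, the pyridine ring among them, and C9 keeps its hydrogen; both are stereocentres as drawn.

Gas phase, electronic energies, barriers from the reactant at its lowest located minimum; the geometries come from B3LYP-D3(BJ)/def2-SVP. This step's barrier is 19.5 kcal/mol at B3LYP-D3(BJ)/def2-SVP and 25.5 kcal/mol at ωB97M-V/def2-TZVP: it moves by +6.0 kcal/mol. Of its class 329 steps are computed alike: for them that move has a median of +5.0 kcal/mol, and eight of ten lie between +4.1 kcal/mol and +6.1 kcal/mol: this step lies inside that span. The barrier at B3LYP-D3(BJ)/def2-SVP with the class's median added came within 1.1 kcal/mol of the barrier at ωB97M-V/def2-TZVP in eight of ten or more of these steps: allow for as much on a next step of the class. For this step the sum is 24.5 kcal/mol and the barrier at ωB97M-V/def2-TZVP 25.5 kcal/mol: 1.0 kcal/mol apart, within the allowance.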